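A: Start from what the forecaster had in hand: the allyl aryl ether `C=CCOc1cccc(C(=O)OC)c1`, the dienone `C=CC[C@H]1C(=O)C=CC=C1C(=O)OC`, the bonds that change, and the method. Of the calculation it saw no length, no bond order, no energy.

B: And the drawn structures themselves, what do they say?

A: With labels the step is `COC(=O)[c:4]1[cH:5][cH:13][cH:7][c:11]([O:2][CH2:3][CH:1]=[CH2:8])[cH:12]1>>COC(=O)[C:4]1=[CH:5][CH:13]=[CH:7][C:11](=[O:2])[C@@H:12]1[CH2:8][CH:1]=[CH2:3]`. The allyl group leaves the ether oxygen and ends up on a ring carbon. O2-C3 breaks, and C12-C8 forms. C11-O2 rises to a double bond, the allyl double bond shifts from C1-C8 to C1-C3, and C12 ends as a carbon with four single bonds. The ester group stands on C4, the ring neighbour of C12.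

B: How did the forecaster get from there to a barrier?

A: The forecaster reasoned that the main cost would be the loss of the ring's cyclic conjugation. It thought the ester group would pull electron density from the ring, which should make bond formation at the neighbouring carbon somewhat harder. In the forecaster's view the ester's conjugation with the new diene and carbonyl of the product would give part of that back. It expected closeness between the ester and the incoming allyl end to add something. The forecaster concluded that the barrier should come out somewhat above that of the parent ether without the ester.

B: And the geometry of the saddle point?

A: The forecaster pictured a transition state of partly dissociative character. It expected the carbon-oxygen bond to be stretched beyond an ordinary single bond, and it expected the new carbon-carbon bond to be still long. The forecaster judged that both events would be roughly midway, and it inferred that the transition state should stand centrally on the path.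

B: Then the optimised structure. What is its shape, and where is the new carbon-carbon contact?

A: It is a chair, with a single imaginary frequency of 381i cm-1. The forming bond shows a C12-C8 distance of 2.19 Å at the transition state, against a C12-C8 distance of 1.57 Å at the product end of the path. The blind forecast of 2.25 Å for C12-C8 at the transition state is 0.06 Å longer than the calculated value and counts as a hit.

B: Now the ether bond.

A: It begins with an O2-C3 distance of 1.42 Å at the reactant end of the path and the saddle point has an O2-C3 distance of 2.12 Å at the transition state. On this length, the forecast of 2.05 Å for O2-C3 is 0.07 Å shorter than the calculated value and counts as a hit.

B: Lengths alone do not tell how far each bond has come. Which measure do you use?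

A: A note on terms: by bond order is meant the Wiberg bond order in the IAO basis, by charge the IAO charge, at B3LYP-D3(BJ)/def2-SVP. By that measure O2-C3 stands at 69% of its change in bond order at the transition state, while C12-C8 stands at 40% of its change in bond order. The calculation finds that the two forming and breaking bonds have made 54% of their change in bond order on average. Regarding the place of the saddle point on the path, the blind forecast that the transition state would be central holds: this is a central transition state.

B: Does the motion across the saddle point involve both bonds?

A: Yes: of the stretching of the two forming and breaking bonds in the imaginary mode, O2-C3 makes up 51%. Also, the path has a single stage.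

B: That leaves the energies. Under which convention?

A: Here energies are given in electronic energy at ωB97M-V/def2-TZVP//B3LYP-D3(BJ)/def2-SVP in the gas phase, unless something else is named, and a barrier is counted from the minimum at the reactant end of the path. The dienone comes out with a reaction energy of 10.1 kcal/mol in electronic energy between the minima at the two ends of the path at ωB97M-V/def2-TZVP//B3LYP-D3(BJ)/def2-SVP in the gas phase.

B: And the height of the climb?

A: The computed path has a barrier of 38.8 kcal/mol in electronic energy above the minimum at the reactant end of the path at ωB97M-V/def2-TZVP//B3LYP-D3(BJ)/def2-SVP in the gas phase. The blind forecast of 32.0 kcal/mol for the barrier in electronic energy above the minimum at the reactant end of the path at ωB97M-V/def2-TZVP//B3LYP-D3(BJ)/def2-SVP in the gas phase lies 6.8 kcal/mol under the calculated value.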